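Start with what sits on the reacting atoms in `Cl[C:2]#[CH:7].C[B:9](C)[Cl:4]>>C[B:9](C)/[C:2](Cl)=[CH:7]\[Cl:4]`. The alkyne is chloroacetylene: C2 carries a chlorine, C7 carries a hydrogen. The partner is chlorodimethylborane: B9 carries two methyl groups and Cl4. As drawn, from left to right, this step is a haloboration of an alkyne, boron and the halogen adding to one side over four centres. Boron bonds to the carbon bearing the chlorine, and C2-B9 forms. The halogen on boron bonds to the carbon bearing the hydrogen, and C7-Cl4 forms. B9-Cl4 breaks: Cl4 passes from B9 to C7. The triple bond C2-C7 drops to a double bond. The product `C[B:9](C)/[C:2](Cl)=[CH:7]\[Cl:4]` is drawn with B9 and Cl4 cis across that double bond, and each alkene carbon now holds one chlorine. B9 has three carbons around it and no halogen. The geometries are those optimised in the gas phase, and a solvent model enters by single-point energies on them; every barrier is taken from the separated molecules; one level serves throughout, B3LYP-D3(BJ)/def2-SVP, and the energies are electronic. For this step the calculation gives a barrier of 18.1 kcal/mol in the gas phase and of 17.5 kcal/mol in a conductor-like polarizable continuum model of acetonitrile; that makes a shift of -0.6 kcal/mol. With 56 steps of this class counted, the same change of medium shifts the barrier by -3.3 kcal/mol in the median, and by -5.6 kcal/mol to -1.0 kcal/mol in eight of ten; this step belongs to those counted and lies above that span. For a further step that belongs to this class, take 3.3 kcal/mol off its barrier in the gas phase to estimate the one in the conductor-like model of acetonitrile, plus or minus 2.3 kcal/mol, the span's greatest distance from the median; no error of a continuum model is in that margin, only the spread of the shift; more than half of the median shift is margin here (2.3 kcal/mol of 3.3 kcal/mol): the direction carries to a further step, the size much less so. Carried out on this step, the rule gives 18.1 kcal/mol less 3.3 kcal/mol, that is 14.8 kcal/mol, beside 17.5 kcal/mol computed in the conductor-like model of acetonitrile, so that 2.7 kcal/mol lies between the two, outside the margin; the barrier in the gas phase, left as it is, lies 0.6 kcal/mol from the value computed in the conductor-like model of acetonitrile: nearer than the rule's estimate.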